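Start with the groups on the reacting atoms, and keep this drawing in front of you: `C=C/[CH:2]=[N+:1](/C)[O-:6].c1coc([C:5]#[N:7])n1>>C=C[C@@H:2]1[N:1](C)[O:6][C:5](c2ncco2)=[N:7]1`. The step drawn here, read from left to right, is a 1,3-dipolar cycloaddition of a nitrone to a cyano group. What sits on the nitrone carbon, C2? You see one hydrogen and a vinyl group. Its neighbour N1 carries a methyl group and the formal positive charge, and O6, bonded to N1, carries the formal negative charge. And the other molecule? Here you have an oxazole ring, and the cyano group sits on the ring carbon between the ring oxygen and the ring nitrogen. C5 is the cyano carbon, bonded to that ring carbon, and N7 is the cyano nitrogen, with no further substituent. Which bonds change? Two bonds form: C2-N7 and O6-C5. C2-N1 drops to a single bond, and N7-C5, triple in the reactant, is a double bond in the product. What do you get? A five-membered ring runs through C2, N1, O6, C5 and N7, and neither formal charge remains. C2 now bears a hydrogen, the vinyl group, N1 and N7, which makes it a stereocentre. Barriers are told in electronic energy, at B3LYP-D3(BJ)/def2-SVP; the structures are the gas-phase ones throughout, and a solvent model is laid on them in single-point calculations; the zero of every barrier is the separated molecules. This step has a barrier of 11.6 kcal/mol in the gas phase and one of 12.9 kcal/mol in a conductor-like polarizable continuum model of acetonitrile; that makes a shift of +1.3 kcal/mol. In the class as counted, 56 steps, the barrier shifts by a median of +4.1 kcal/mol, in eight of ten steps by +1.6 kcal/mol to +6.2 kcal/mol; this step belongs to those counted and lies below that span. If a further step of this class is in question, the class's rule gives that step's barrier in the conductor-like model of acetonitrile as the one in the gas phase plus 4.1 kcal/mol, plus or minus 2.5 kcal/mol, the span's greatest distance from the median; the margin speaks of the shift alone and leaves open whether the continuum model is right; more than half of the median shift is margin here (2.5 kcal/mol of 4.1 kcal/mol): the direction carries to a further step, the size much less so. On the present step 11.6 kcal/mol plus 4.1 kcal/mol comes out at 15.7 kcal/mol, and the calculation in the conductor-like model of acetonitrile has 12.9 kcal/mol, and that leaves 2.8 kcal/mol, outside the margin; without the 4.1 kcal/mol of the rule the gap is 1.3 kcal/mol, the smaller of the two: here the 4.1 kcal/mol takes the estimate further off.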